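`O=c1o[cH:3][cH:8][cH:9][c:4]1F.CO[C:2]#[C:5]C>>CO[C:2]1=[C:5](C)[C@H:3]2OC(=O)[C@:4]1(F)[CH:9]=[CH:8]2`

`O=c1o[cH:3][cH:8][cH:9][c:4]1F.C[C:5]#[C:2]Br>>C[C:5]1=[C:2](Br)[C@:4]2(F)C(=O)O[C@H:3]1[CH:8]=[CH:9]2`

The two reactions shown share their class: either one, taken from left to right as drawn, is a Diels-Alder reaction of a 2-pyrone with an alkyne.

One group separates the two reactions: the alkyne carbon C2 carries a methoxy group in the methoxy member and a bromine atom in the bromo member. On the left-hand side of each stand two molecules. One is the same pyrone, with fluorine on C4 and hydrogen on C3, C8 and C9; the other is an alkyne whose C5 carries a methyl group. On the right-hand side stands one bicyclic lactone. It has two bonds that the left-hand side lacks, C4-C2 and C3-C5, in both members, and no bond is drawn as broken. Within the ring of the pyrone, C4-C9 and C8-C3 each drop to a single bond and C9-C8 rises to a double bond. C2-C5, a triple bond on the left-hand side, is a double bond on the right-hand side. The changed group thus sits directly on an atom whose bonds change. On the left-hand side it is attached to C2, at one end of the triple bond; on the right-hand side C2 carries it while bound to C4, the carbon that bears fluorine, and doubly bound to C5.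

Which member has the lower, that is the more negative, reaction energy is said only for differences above 1.0 kcal/mol; the same structures, those optimised at B3LYP-D3(BJ)/def2-SVP, are used at both levels; a reaction energy is, for both members, the difference between the separate, relaxed molecules of the two sides, left-hand side subtracted from right-hand side; the four reaction energies are electronic energies, computed for the gas phase.

The methoxy member's reaction energy at B3LYP-D3(BJ)/def2-SVP amounts to -42.7 kcal/mol, the bromo member's to -41.0 kcal/mol: the methoxy member is lower in reaction energy by 1.7 kcal/mol.

At ωB97M-V/def2-TZVP, -45.9 kcal/mol is computed as the reaction energy of the methoxy member, -43.9 kcal/mol as that of the bromo member; the methoxy member's reaction energy is the lower of the two, by 2.0 kcal/mol.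

On paper, the bromo member's reaction forwards and the methoxy member's backwards add up to an exchange, whose energy is the bromo member's reaction energy less the methoxy member's.

The shifts from B3LYP-D3(BJ)/def2-SVP to ωB97M-V/def2-TZVP are -3.2 kcal/mol (the methoxy member) and -2.9 kcal/mol (the bromo member); the difference was +1.7 kcal/mol and becomes +2.0 kcal/mol: a change of 0.3 kcal/mol.

The count for this class covers 550 pairs built from 320 reactions: this change of level shifts a reaction energy by 2.0 kcal/mol and the difference within a pair by 0.4 kcal/mol, median sizes; in eight pairs out of ten the difference changes by at most 0.9 kcal/mol; 430 pairs can be ranked at B3LYP-D3(BJ)/def2-SVP, and at ωB97M-V/def2-TZVP the ranking is unchanged in 405, reversed in none and lost, as too close, in 25; this pair is one of the pairs counted for the class.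

If a pair is a new one of this class, carry the difference at B3LYP-D3(BJ)/def2-SVP over unchanged; eight times out of ten the difference at ωB97M-V/def2-TZVP lies within 0.9 kcal/mol of that; of the 430 ranked pairs the ranking survives in 405; single reaction energies are shifted at least twice as much, 2.0 kcal/mol against 0.4 kcal/mol in the median; the counts compare one setting with the other and give no verdict on either level.

This pair: a change of 0.3 kcal/mol in the difference, within the 0.9 kcal/mol that covers eight pairs in ten; the methoxy member stays the lower member, at B3LYP-D3(BJ)/def2-SVP and at ωB97M-V/def2-TZVP.

How often such an estimate holds was counted on some computed cases of the class; for further cases it may hold less often.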